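`COC(=O)[C:6]1=[C:1](c2ccccc2)[CH2:9][O:4][C:2](=O)[CH2:3]1>>COC(=O)[C:6]([C:1](c1ccccc1)=[CH2:9])=[CH2:3].O=[C:2]=[O:4]`

`O=C[C:6]1=[C:1](c2ccccc2)[CH2:9][O:4][C:2](=O)[CH2:3]1>>O=C[C:6]([C:1](c1ccccc1)=[CH2:9])=[CH2:3].O=[C:2]=[O:4]`

As drawn, from left to right, either reaction is a retro-hetero-Diels-Alder loss of carbon dioxide from a 3,6-dihydro-2-pyranone to a diene.

One group on one ring carbon separates these two starting materials: the methoxycarbonyl member carries a methyl ester on C6, and the formyl member carries an aldehyde in that same place. The rest of the two drawings is the same. Each molecule is built on a six-membered ring, with C6, C1, C9, O4, C2 and C3 in that order around it. O4 is the ring oxygen. C2 is a carbonyl carbon with a second oxygen double-bonded to it outside the ring, so the ring is a cyclic ester. C3 and C9 are methylene carbons. C6 and C1 share the ring double bond, and C1 carries a phenyl group.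

Two bonds break in each reaction, C3-C2 and C9-O4, and the ring comes apart at those two places. C2 leaves with O4 and its carbonyl oxygen as carbon dioxide, and O4-C2 rises to a double bond. In the other product, C3-C6 and C1-C9 each rise to a double bond, and C6-C1 drops to a single bond. That product is a diene with methylene ends at C3 and C9, the phenyl group on C1 and the varied group on C6. C6 is an end of neither breaking bond, but it is bonded directly to C3, which is an end of C3-C2.

Both kinds of energy rest on the geometries computed at B3LYP-D3(BJ)/def2-SVP, and the harmonic frequencies are computed there too; a barrier means, for both members, the height above the reactant at its lowest located minimum; the barriers are given at B3LYP-D3(BJ)/def2-SVP, in the gas phase, all of them; which barrier is the lower is said only for gaps over 1.0 kcal/mol; the zero-point-corrected energy is the electronic energy plus the zero-point energy of the harmonic vibrations.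

The methoxycarbonyl member's barrier stands at 43.8 kcal/mol and the formyl member's at 46.0 kcal/mol in electronic energy; the methoxycarbonyl member's is the lower by 2.2 kcal/mol.

The methoxycarbonyl member comes to a barrier of 41.1 kcal/mol in the zero-point-corrected energy, the formyl member to one of 43.1 kcal/mol, a gap of 2.0 kcal/mol with the methoxycarbonyl member as the lower.

Between electronic energy and the zero-point-corrected energy the two barriers move by -2.7 kcal/mol (the methoxycarbonyl member) and -2.9 kcal/mol (the formyl member); the gap, the formyl member's barrier less the methoxycarbonyl member's, goes from +2.2 kcal/mol to +2.0 kcal/mol: a move of 0.2 kcal/mol.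

Over 387 counted pairs, made of 306 reactions of this class, the median size of a barrier's move is 2.5 kcal/mol, that of a gap's move 0.1 kcal/mol; 0.4 kcal/mol or less is the move of eight gaps in ten; where the gap is called in electronic energy, in 267 pairs, the order holds in the zero-point-corrected energy in 257, turns in none and is too close to call in 10; this pair is one of those counted.

Turning to a further pair of the class, the gap in the zero-point-corrected energy is estimated as the gap in electronic energy, plus or minus 0.4 kcal/mol in eight cases of ten; against a gap's 0.1 kcal/mol, a barrier's own median move is 2.5 kcal/mol: twice as much or more; what is counted is what the change of the kind of energy does to a pair's gap, not the error of the harmonic treatment.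

With 0.2 kcal/mol, the move of this pair's gap lies within the allowance of 0.4 kcal/mol; the order of the two holds, with the methoxycarbonyl member the lower in electronic energy as in the zero-point-corrected energy.

How often such an estimate holds was counted on some computed cases of the class; for further cases it may hold less often.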